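Question: for the rearrangement `[H]/N=[C:5]1\[C:2](=C)[CH:1]1[O:4]C>>[H]/N=[C:5](/[O:4]C)[CH:1]=[C:2]=C`, say from the structures which bonds change, and then follow the computed path from the reactant end to the product end.

The reactant `[H]/N=[C:5]1\[C:2](=C)[CH:1]1[O:4]C` holds a ring of three carbon atoms, C1, C2 and C5. C5 carries the exocyclic imine nitrogen. C2 carries an exocyclic methylene group. C1 carries one hydrogen and the methoxy oxygen O4. In the product `[H]/N=[C:5](\[CH:1]=[C:2]=C)[O:4]C` the ring is gone. O4 now sits on the imine carbon, and C1 and C2 belong to an open chain of cumulated double bonds that ends in the old methylene group. One bond forms, C5-O4. Two bonds break, C5-C2 and C1-O4. The bond C1-C2 rises to a double bond. The reacting atoms C1, C2, C5 and O4 make up a ring of four atoms at the transition state.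

The forecaster reasoned that the ring bond is weak and should lengthen at the outset. It reasoned that this lengthening would make the imine carbon more electrophilic, so that the oxygen lone pair could reach across while the oxygen stayed attached to its old carbon. The old carbon-oxygen bond was expected to let go only once the ring had opened. The forecaster concluded that ring cleavage followed by oxygen transfer would give a single transition state but two distinguishable stages. The forecaster thought that the bridged arrangement of a shifting alkoxy group would cost energy, and that opening of the small ring would give some of it back. The transition state was expected to lie midway between the two ends, since the forecaster pictured the ring bond largely broken there and the migration incomplete.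

Now the calculation, with two conventions. On energies, barriers are counted from the minimum at the reactant end of the path; unless something else is named they are given in electronic energy, in the gas phase, at B3LYP-D3(BJ)/def2-SVP. On bonding, bond orders are Wiberg bond orders in the IAO basis.

The top of the path comes out as a barrier of 61.7 kcal/mol in electronic energy above the minimum at the reactant end of the path at B3LYP-D3(BJ)/def2-SVP in the gas phase. Beside it stands a barrier of 64.2 kcal/mol in electronic energy above the minimum at the reactant end of the path at ωB97M-V/def2-TZVP//B3LYP-D3(BJ)/def2-SVP in the gas phase. On the height of the climb, the blind forecast of 33.0 kcal/mol for the barrier in electronic energy above the minimum at the reactant end of the path at B3LYP-D3(BJ)/def2-SVP in the gas phase lies 28.7 kcal/mol under the calculated value.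

Where does the top lie? The transition state lies at 45% of the stretch of the path in which the bonds change. The blind forecast that the transition state would be central holds: judged by how far the bond changes have come, the transition state is central.

Just past the top, the thing to look at is the oxygen between its two carbon atoms, and what remains of the ring bond: at 51% of the stretch of the path in which the bonds change the electronic energy at B3LYP-D3(BJ)/def2-SVP in the gas phase is 60.0 kcal/mol above the minimum at the reactant end of the path, with C5-O4 at 2.24 Å (bond order 0.22), C5-C2 at 2.29 Å (0.09), C1-O4 at 1.90 Å (0.29).

What to look at next is the new bond to the imine carbon, and whether the oxygen still has any hold on C1. Near the product end, at 99% of that stretch the energy is -3.0 kcal/mol, with C5-O4 at 1.51 Å (bond order 0.89), C5-C2 at 2.41 Å (0.02), C1-O4 at 2.22 Å (0.04).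

Do the bonds change one after the other? For the ring bond and the new bond, along the path C5-O4 lags behind C5-C2. For the two bonds to oxygen, along the path C5-O4 lags behind C1-O4. Regarding the two breaking bonds, the blind forecast that C5-C2 would change before C1-O4 along the path has the numbers leaning in its favour: they put C5-C2 ahead, though not by enough on every measure for a firm call. As to the number of stages, the forecast that the path would run in two stages does not hold: the path runs in one stage.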